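`FC(F)(F)O[CH2:4][C:7][Cl:5]`

Which bonds have to be made and broken among H4, C4 and C7 in `FC(F)(F)O[CH2:4][C:7][Cl:5]>>FC(F)(F)O/[CH:4]=[CH:7]\[Cl:5]`?

As drawn, from left to right, this step is a 1,2-shift of hydrogen in a singlet carbene.

The bond to be made is H4-C7, and the bond to be broken is H4-C4. H4 is the atom that changes its partner: it starts on C4 and ends on C7, the carbon next to it. C4 and C7 remain neighbours on both sides of the arrow, and neither side of the drawing holds a ring.

What does the reactant carry at these two carbons? C7 is the carbene carbon at the end of the chain. As drawn, it has two bonded partners, C4 and Cl5, and it bears no hydrogen. C4 is a methylene carbon: it bears two hydrogens, H4 among them, and it is also joined to C7 and to the oxygen of a trifluoromethoxy group.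

Which atoms stay outside the bond changes? The trifluoromethoxy group keeps all its bonds: its oxygen links C4 to a carbon that bears three fluorines. The second hydrogen on C4 stays in place. C7-Cl5 is drawn as a single bond on both sides of the arrow.

What is new in the product? C4-C7 rises to a double bond, which makes the product a chloroalkene with an oxygen substituent. C7 now bears Cl5 and the former H4, and C4 bears the oxygen and its remaining hydrogen. As drawn, the oxygen and Cl5 stand on the same side of the new double bond.

Counted from the reactant at its lowest located minimum: electronic energies, gas phase, geometries from B3LYP-D3(BJ)/def2-SVP throughout.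

The barrier of this step: 9.3 kcal/mol at B3LYP-D3(BJ)/def2-SVP; 10.1 kcal/mol at B3LYP-D3(BJ)/def2-TZVP; the move, +0.8 kcal/mol.

In its class, 117 steps computed alike, the same change comes to +1.0 kcal/mol in the median and to between +0.3 kcal/mol and +1.8 kcal/mol in eight of ten: this step lies inside that span.

For a next step of this class computed alike: add the class's median to the barrier at B3LYP-D3(BJ)/def2-SVP and allow for 0.8 kcal/mol: in eight of ten or more of these steps the sum lay that near the barrier at B3LYP-D3(BJ)/def2-TZVP.

For this step the sum is 10.3 kcal/mol and the barrier at B3LYP-D3(BJ)/def2-TZVP 10.1 kcal/mol: 0.2 kcal/mol apart, within the allowance; taken as it is, the barrier at B3LYP-D3(BJ)/def2-SVP misses that at B3LYP-D3(BJ)/def2-TZVP by 0.8 kcal/mol; this step is one of the 117 steps counted.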